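Student: What sits at the reacting atoms of this amine oxide, and which bonds change?

Tutor: Read the groups off the drawing: `C[N+:9](C)([C@@H:4](C1OCCO1)[CH:8]=[CH2:3])[O-:1]>>C[N:9](C)[O:1][CH2:3]/[CH:8]=[CH:4]/C1OCCO1`. As drawn, from left to right, this step is a [2,3]-Meisenheimer rearrangement of an allylic amine oxide. In the reactant, N9 carries a formal positive charge, and its four partners are O1, with a formal negative charge, two methyl groups and C4. C4 is a stereocentre with one hydrogen. Its other two partners are a vinyl group, C8 double-bonded to the terminal methylene C3, and a dioxolane ring, a ring of five atoms with two oxygens, joined through the carbon that lies between those oxygens. C3-O1 forms, joining the oxygen to the methylene end. C4-N9 breaks. C3-C8 drops to a single bond. C8-C4 rises to a double bond, drawn trans, with C3 and the ring carbon on opposite sides of it. In the product, N9 and O1 carry no formal charge, and the chain runs from O1 through C3 and C8 to C4. One level serves throughout, B3LYP-D3(BJ)/def2-SVP, and the energies are electronic; as its zero a barrier has the reactant at its lowest located minimum; a solvent model enters by single points alone, on the geometries optimised in the gas phase. For this step a barrier of 9.7 kcal/mol in the gas phase stands beside one of 12.0 kcal/mol in a conductor-like polarizable continuum model of toluene; that makes a shift of +2.3 kcal/mol. Looking at all 91 counted steps of this class, the shift of the barrier has +2.4 kcal/mol as its median and +1.1 kcal/mol to +3.1 kcal/mol as the span of eight in ten; this step is not one of the counted; it lies within that span. If a further step of this class is in question, the estimate of the barrier in the conductor-like model of toluene is the value in the gas phase plus 2.4 kcal/mol; the margin that goes with the estimate is 1.3 kcal/mol (so far does the span reach from its median); the margin tells how well the one medium's barrier can stand in for the other's, nothing on the continuum model's accuracy; with 1.3 kcal/mol of margin on 2.4 kcal/mol, eight cases of ten share the sign of the shift, while its size runs from +1.1 kcal/mol to +3.1 kcal/mol: which way is settled, how far is not. This step's barrier by the rule is 9.7 kcal/mol plus 2.4 kcal/mol, which is 12.1 kcal/mol, and the calculation in the conductor-like model of toluene has 12.0 kcal/mol, and that leaves 0.1 kcal/mol, inside the margin; had nothing been added, 2.3 kcal/mol would lie between the two. With the geometries unchanged, a better level, ωB97M-V/def2-TZVP, gives this step a gas-phase barrier of 20.7 kcal/mol.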